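Study notes on one step, read from the reactant end: two separate partners, every bond still as drawn on the left. The step as drawn: `[N-:6]=[N+:2]=[O:9].C[C:4](C)=[CH:3]Oc1ccccc1>>C[C:4]1(C)[O:9][N:2]=[N:6][C@@H:3]1Oc1ccccc1`

As drawn, from left to right, this step is a 1,3-dipolar cycloaddition of nitrous oxide to an alkene.

Take the partners one at a time. `[N-:6]=[N+:2]=[O:9]` is a chain of three atoms, N6, N2 and O9, with N2 in the middle. N2 carries the formal plus charge, N6 carries the formal minus charge, and O9 is the oxygen at the other end of the chain. `C[C:4](C)=[CH:3]Oc1ccccc1` has one carbon-carbon double bond outside its phenyl ring, C4-C3. C4 carries two methyl groups. C3 carries one hydrogen and the phenoxy group.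

On the right stands `C[C:4]1(C)[O:9][N:2]=[N:6][C@@H:3]1Oc1ccccc1`, which holds a ring of five atoms. Reading round it, C4 is bonded to O9, O9 to N2, N2 to N6, N6 to C3, and C3 back to C4. The double bond drawn in that ring lies between N2 and N6. C4 keeps both methyl groups and C3 keeps the phenoxy group.

Now the bonds to follow. Two bonds form: O9-C4 and N6-C3. As drawn, C4-C3 drops to a single bond, and O9-N2 drops to a single bond.

The conventions come next. The setting, unless another is named: electronic energy, B3LYP-D3(BJ)/def2-SVP, the gas phase, with a barrier measured from the complex of the two partners. The charges are IAO charges and the bond orders are of Wiberg's kind, in the IAO basis.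

The atoms to watch now are O9 and C4, and N6 and C3. 5% into the stretch of the path in which the bonds change, the electronic energy at B3LYP-D3(BJ)/def2-SVP in the gas phase stands at 18.3 kcal/mol above the complex of the two partners; O9-C4 is 2.43 Å long (bond order 0.06), N6-C3 is 2.42 Å long (0.07).

Where does the transition state lie? 42% of the stretch of the path in which the bonds change lies before the transition state.

What do O9-C4 and N6-C3 look like at that place? 42% into the stretch of the path in which the bonds change, the electronic energy at B3LYP-D3(BJ)/def2-SVP in the gas phase stands at 29.0 kcal/mol above the complex of the two partners; O9-C4 is 2.10 Å long (bond order 0.30), N6-C3 is 2.06 Å long (0.40).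

How high is that saddle point in the calculation? It comes out with a 29.0 kcal/mol barrier above the complex of the two partners, in electronic energy at B3LYP-D3(BJ)/def2-SVP in the gas phase. Right beside it stands a 33.3 kcal/mol barrier above the complex of the two partners, in electronic energy at ωB97M-V/def2-TZVP//B3LYP-D3(BJ)/def2-SVP in the gas phase.

How far have the two forming bonds come there? At the transition state the two forming bonds stand, on average, at 38% of their change in bond order; under 40% counts as early and over 60% as late, so it is early; the per cent of the stretch measures something else, the place on the way. The path runs in one stage.

The same four atoms, O9, C4, N6 and C3, are the ones to read at the other edge of the stretch. 100% into the stretch of the path in which the bonds change, the electronic energy at B3LYP-D3(BJ)/def2-SVP in the gas phase stands at 0.3 kcal/mol above the complex of the two partners; O9-C4 is 1.55 Å long (bond order 0.83), N6-C3 is 1.54 Å long (0.92).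

The point at 100% of that stretch is not the path's end: its energy stands 3.6 kcal/mol above the minimum at the product end of the path. In the calculation, the step has a -3.3 kcal/mol reaction energy between the minima at the two ends of the path, in electronic energy at B3LYP-D3(BJ)/def2-SVP in the gas phase. This step's reaction energy is better taken from ωB97M-V/def2-TZVP, which on the same geometries gives -10.5 kcal/mol.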